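Which groups sit on the reacting atoms? The whole step is `[CH3:6][OH:3].c1ccc(/[N:7]=[CH:1]/c2cccnc2)cc1>>[CH2:6]=[O:3].c1ccc([NH:7][CH2:1]c2cccnc2)cc1`. On the left, methanol `[CH3:6][OH:3]` has C6 carrying three hydrogens, H6 among them, and the hydroxyl oxygen O3, which carries H3. The imine `[CH:1](=[N:7]\c1ccccc1)/c1cccnc1` has a double bond between C1 and N7. C1 carries one hydrogen and a pyridine ring, joined through a ring carbon one atom removed from the ring nitrogen. N7 carries a phenyl ring and no hydrogen. Neither molecule bears a formal charge as drawn.

The step drawn here, read from left to right, is an uncatalysed transfer of two hydrogens from an alcohol to an imine.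

Which hydrogens change their partner? There are two of them: H6, on the carbon C6, and H3, on the oxygen O3. H6 ends on C1: the H6-C6 bond breaks and the H6-C1 bond forms. H3 ends on N7: the O3-H3 bond breaks and the H3-N7 bond forms.

What becomes of the bond between the two heavy atoms on each side? C6 and O3 stay joined, and C6-O3 rises to a double bond. C1 and N7 stay joined, and C1-N7 drops to a single bond. The phenyl ring on N7 and the pyridine ring on C1 are drawn alike on both sides, and no bond between two heavy atoms forms or breaks.

What is new on the right? Formaldehyde `[CH2:6]=[O:3]` is the one product: C6 now bears two hydrogens, and O3 bears none. The secondary amine `c1ccc([NH:7][CH2:1]c2cccnc2)cc1` is the other: C1 now bears two hydrogens beside the pyridine ring, and N7 bears one hydrogen beside the phenyl ring.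

Counted from the separated molecules; in this class two molecules meet at the saddle point; all at B3LYP-D3(BJ)/def2-SVP, geometries and harmonic frequencies too, as ideal gases at 298.15 K and 1 atm each. The Gibbs free energy of activation is the electronic barrier plus the changes in zero-point energy and thermal enthalpy, plus the entropy term, which is minus the temperature times the change in entropy. This reaction's barrier: 20.1 kcal/mol in electronic energy, 30.4 kcal/mol in free energy; the correction is +10.3 kcal/mol. By itself the entropy term is +12.8 kcal/mol: two molecules that moved freely are one unit at the saddle point, and that motion is now vibration. 76 reactions of the class are counted: their median correction is +10.6 kcal/mol, and four of five run from +10.0 kcal/mol to +12.3 kcal/mol; here it lies inside that range. What to try on a further reaction of the class: add 10.6 kcal/mol, allow a margin of 1.7 kcal/mol; at least four cases in five stayed inside that. Here: 20.1 kcal/mol plus 10.6 kcal/mol makes 30.7 kcal/mol, against 30.4 kcal/mol computed: 0.3 kcal/mol apart, inside the margin.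

How often such an estimate holds was counted on some computed cases of the class; for further cases it may hold less often.

With the geometries unchanged, a better level, ωB97M-V/def2-TZVP, gives this step an electronic barrier of 30.7 kcal/mol.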